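In `N[C:1](/[N:2]=[CH:4]/N)=[C:3](O)O>>N[C:1]1=[N:2][CH:4](N)[C:3]1(O)O`, three of the four reacting atoms carry groups beyond the chain: an amino group sits on C1, two hydroxyl groups sit on C3, and an amino group sits on C4, which also holds the one hydrogen among the reacting carbons. The class of this step gathers steps that start from one molecule, drawn from a public data set and recomputed at one level, in each of which, as here, a carbon-carbon bond forms, a carbon-nitrogen single bond becomes a double bond, a carbon-carbon double bond becomes a single bond and a carbon-nitrogen double bond becomes a single bond. The sorting looks at the changing bonds and at which of them share an atom, at nothing beyond in the molecule; the members hold up to 10 non-hydrogen atoms. The four reacting atoms make up an open chain with C3 and C4 at its ends: C3 is double-bonded to C1, C1 is singly bonded to N2, and N2 is double-bonded to C4. N2 bears no group of its own. C3-C4 forms between the two ends of the chain. C3-C1 drops to a single bond, C1-N2 rises to a double bond, and C4-N2 drops to a single bond. The product `N[C:1]1=[N:2][CH:4](N)[C:3]1(O)O` holds a four-membered ring of C1, N2, C4 and C3, closed by the new bond. Within this ring C3 is a saturated carbon with two hydroxyl groups, C4 is a saturated carbon with an amino group and a hydrogen, and C1 carries an amino group beside its double bond to N2. In this class one molecule passes through the saddle point; level, geometries and harmonic frequencies: B3LYP-D3(BJ)/def2-SVP, gas phase; both barriers count from the minimum at the reactant end of the path. Vibrations keep half a quantum each even at absolute zero: the zero-point energy; its change on the way to the saddle point goes into the barrier. This step's barrier is 38.7 kcal/mol in electronic energy and 37.5 kcal/mol with zero-point energy: a correction of -1.2 kcal/mol. Counted over 190 of the class's steps, the correction has a median of -0.9 kcal/mol; the middle four fifths reach from -1.7 kcal/mol to -0.4 kcal/mol; the step told here lies inside that range. Taking 0.9 kcal/mol off the electronic barrier of each of these steps gave the one with zero-point energy to within 0.8 kcal/mol in at least four cases in five: the margin to keep. Applied here the rule yields 37.8 kcal/mol, the calculation 37.5 kcal/mol; that leaves 0.3 kcal/mol, which is inside the margin.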